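Look at what sits around the reacting atoms in `CCOC(=O)[C:3](=[CH2:5])[CH2:6][N+:8](C)(C)[O-:9]>>CCOC(=O)[C:3]([CH2:5][O:9][N:8](C)C)=[CH2:6]`. As drawn, from left to right, this step is a [2,3]-Meisenheimer rearrangement of an allylic amine oxide. What do you find on C3? An ethyl ester group, attached through its carbonyl carbon, and two methylene carbons: C5, a terminal carbon joined to C3 by a double bond, and C6, joined to C3 by a single bond. And what is attached to C6? N8, which has a formal positive charge and bears two methyl groups. The fourth substituent on N8 is O9, which has a formal negative charge and bears nothing else. You are looking at one neutral molecule, with its two opposite formal charges on neighbouring atoms. Now read along the chain from C5 through C3, C6 and N8 to O9: how many atoms is that? Five, and the two at its ends are the atoms that become bonded. Which bonds change? C5-O9 forms, and C6-N8 breaks. C3-C6 rises to a double bond, and C5-C3 drops to a single bond. What is new in the product? O9 now links C5 to N8, neither of which carries a formal charge, and C6 is the terminal methylene of the double bond.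

The two barriers told here count from the reactant at its lowest located minimum; in this class one molecule passes through the saddle point; all at B3LYP-D3(BJ)/def2-SVP, geometries and harmonic frequencies too, as an ideal gas at 298.15 K and 1 atm. Three terms lead from the electronic barrier to the free energy of activation: zero-point energy, thermal enthalpy, and minus the temperature times the entropy, each as a change. In free energy the barrier of this step reads 8.6 kcal/mol, in electronic energy 9.7 kcal/mol: they differ by the correction, -1.1 kcal/mol. 33 steps of the class are counted: their median correction is -0.9 kcal/mol, and four of five run from -1.8 kcal/mol to -0.3 kcal/mol; this step's correction lies inside that range. On a further step of the class take 0.9 kcal/mol off the electronic barrier and keep a margin of 0.9 kcal/mol: that held in at least four of five counted steps. Here: 9.7 kcal/mol less 0.9 kcal/mol leaves 8.8 kcal/mol, against 8.6 kcal/mol computed: 0.2 kcal/mol apart, inside the margin. B3LYP-D3(BJ)/def2-SVP puts this step's electronic barrier too low: on the same geometries ωB97M-V/def2-TZVP gives 16.8 kcal/mol.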